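Four bonds change in `C[O:5][C@H:4](C)[C:6](N)(N)[CH3:3]>>C[O:5][C:6](N)(N)[CH:4](C)[CH3:3]`. C4-C3 forms and C6-O5 forms, while C6-C3 breaks and C4-O5 breaks. Which other reactions change the same four bonds, and what do their barriers say about this one before its own saddle point is looked at?

The structures come before that. In the reactant `C[O:5][C@H:4](C)[C:6](N)(N)[CH3:3]`, C4 carries the methoxy oxygen O5, and its neighbour C6 carries two amino groups and the methyl carbon C3. In the product `C[O:5][C:6](N)(N)[CH:4](C)[CH3:3]`, the two substituents have changed places: O5 now sits on C6, beside the two amino groups, and C3 sits on C4, which has become the middle carbon of an isopropyl group. C4 and C6 stay joined throughout.

What shape does such an exchange take at the saddle point? The reacting atoms C3, C4, O5 and C6 form a ring of four atoms there, with the methyl carbon and the oxygen crossing between the two neighbouring carbons in the same step.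

How high is the climb for this exchange? To fix the convention, the level is ωB97M-V/def2-TZVP//B3LYP-D3(BJ)/def2-SVP in the gas phase and the energies are given in electronic energy, unless something else is named; a barrier is counted from the minimum at the reactant end of the path. For this reaction the calculation finds an 89.6 kcal/mol barrier in electronic energy above the minimum at the reactant end of the path at ωB97M-V/def2-TZVP//B3LYP-D3(BJ)/def2-SVP in the gas phase. Between the two ends it gives a reaction energy of -3.4 kcal/mol in electronic energy between the minima at the two ends of the path at ωB97M-V/def2-TZVP//B3LYP-D3(BJ)/def2-SVP in the gas phase.

Now the question from the start can be taken up: what joins this reaction to others, and how many of them are counted?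

The class is defined by the bonds that form and break (C4-C3 and C6-O5 form, and C6-C3 and C4-O5 break), by one reactant molecule and by the RGD1 data set, computed anew at B3LYP-D3(BJ)/def2-SVP; nothing else is shared by rule. The numbers of the class are counted over the 57 reactions of this class from the RGD1 data set that we have computed anew, each with a path of our own that joins its two ends.

Where do those barriers lie? The anchor is a median barrier of the class of 86.7 kcal/mol in electronic energy above the minimum at the reactant end of the path. The spread around it is marked by a 10th-percentile barrier of the class of 81.9 kcal/mol and by a 90th-percentile barrier of the class of 93.4 kcal/mol. The reaction energies of the same set have a median reaction energy of the class of -4.1 kcal/mol in electronic energy.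

What does the card say for this reaction when this reaction is kept out of the count? Here the class card's estimate of 86.6 kcal/mol for the barrier in electronic energy above the minimum at the reactant end of the path at ωB97M-V/def2-TZVP//B3LYP-D3(BJ)/def2-SVP in the gas phase, made without this reaction, came out 3.0 kcal/mol too low. How good is that way of estimating over the whole set? The count yields a mean absolute error of 4.1 kcal/mol for the card's own estimate of the barrier in electronic energy (the median of the other members), each member left out in turn.

The lengths in the four-atom ring remain. How does the new carbon-carbon bond stand? The set has a median C4-C3 length of 2.15 Å at the transition states of the class, and the optimised saddle point of this reaction has C4-C3 measuring 2.15 Å at the transition state; for this bond, the class card's estimate of 2.16 Å for C4-C3 at the transition state, made without this reaction, came out 0.01 Å too long.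

And the bond that the methyl carbon leaves? The saddle point shows C6-C3 measuring 2.24 Å at the transition state, and the class card's estimate of 2.23 Å for C6-C3 at the transition state, made without this reaction, came out 0.01 Å too short.

What of the two bonds to oxygen? For the new one the geometry has C6-O5 measuring 2.45 Å at the transition state, and the class card's estimate of 2.38 Å for C6-O5 at the transition state, made without this reaction, came out 0.07 Å too short. For the old one it has C4-O5 measuring 1.98 Å at the transition state, and the class card's estimate of 2.18 Å for C4-O5 at the transition state, made without this reaction, came out 0.20 Å too long.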